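The bonds to be made and broken are read from the drawing `Clc1ccc(S[C:8]([O:2][CH2:9][CH:4]=[CH2:5])=[S:1])cc1>>Clc1ccc(S[C:8](=[O:2])[S:1][CH2:5][CH:4]=[CH2:9])cc1`: S1-C5 forms between the thione sulfur and the terminal alkene carbon, and O2-C9 breaks between the oxygen and the allylic methylene carbon. The reactant is an O-allyl xanthate. Its central carbon C8 is double-bonded to S1, single-bonded to O2, and single-bonded to a third, unlabelled heteroatom, a sulfur atom. That sulfur bears a benzene ring with a chlorine atom para to it. From O2 the chain runs to the methylene carbon C9, then to the methine carbon C4, and ends at the terminal methylene carbon C5; C4-C5 is the double bond of the allyl group, which carries no further substituent. The reacting atoms S1, C8, O2, C9, C4 and C5 form a ring of six atoms at the transition state. In the same step, S1-C8 drops to a single bond and C8-O2 rises to a double bond, C4-C5 drops to a single bond and C9-C4 rises to a double bond. The product has a carbonyl group at C8, and S1 now carries the allyl chain through C5, with C9 as its new terminal alkene carbon.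

This reaction's class has a card (a summary in numbers, counted over reactions of one class), which rests on 33 reactions of our own computing; each is, as drawn, a [3,3] rearrangement of an O-allylic thiono compound to the S-allylic thiolo compound, drawn as one step; without exception they start from an O-allyl xanthate whose allyl part bears no group; of each the card counts the path that passes through a boat-shaped saddle point. The level is ωB97M-V/def2-TZVP//B3LYP-D3(BJ)/def2-SVP in the gas phase, the energies are electronic, and a barrier counts from the minimum at the reactant end of the path. Eight of ten barriers of the card lie between 27.8 kcal/mol and 31.2 kcal/mol; the median is 30.0 kcal/mol. The card checks itself: one member is left out and estimated by the median of the rest, and so each in turn; the mean miss is 1.2 kcal/mol, and for 85% of the members the estimate comes within two kcal/mol. The estimate for this reaction is 29.7 kcal/mol: the median of the members beside it. This reaction's barrier from the calculation itself is 30.3 kcal/mol. Among the card's barriers this one lies inside the span that holds eight of ten. At 0.6 kcal/mol too low, the estimate's miss is smaller than the card's mean error of 1.2 kcal/mol. At the saddle point, S1-C5 spans 2.58 Å to 2.69 Å over the card's middle eight tenths, is estimated at 2.61 Å and calculated at 2.59 Å; O2-C9 spans 1.90 Å to 1.93 Å over the card's middle eight tenths, is estimated at 1.91 Å and calculated at 1.90 Å.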